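`[H]/N=[CH:3]/[CH:8](C[C:6](C)=[O:2])[NH2:1]`

The bonds change in a ring of six reacting atoms at the saddle point, made up of C3, C8, N1, H1, O2 and C6, in this reaction: `[H]/N=[CH:3]/[CH:8](C[C:6](C)=[O:2])[NH2:1]>>[H]/N=[CH:3]/[C:6](C)(C/[CH:8]=[N:1]/[H])[OH:2]`. The steps of one class all share one pattern of changing bonds between the same elements; in this step a carbon-carbon bond forms, a hydrogen-oxygen bond forms, a carbon-carbon bond breaks, a hydrogen-nitrogen bond breaks, a carbon-nitrogen single bond becomes a double bond and a carbon-oxygen double bond becomes a single bond; the members are steps that start from one molecule, taken from a public data set and computed anew. Of a structure only the changing bonds, and which of them have an atom in common, decide on membership; 10 non-hydrogen atoms is the largest member's size.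

The reactant is an open chain. C3 is the carbon of an imine group, with one hydrogen of its own and a hydrogen on the imine nitrogen, and it is bonded to C8. C8 carries one hydrogen and an amino group, whose nitrogen is N1 and whose two hydrogens include H1. A methylene group links C8 to C6, the carbon of a ketone, which bears a methyl group and the oxygen O2. The carbon skeleton changes at C3: C8-C3 breaks and C6-C3 forms. The hydrogen H1 changes partners: N1-H1 breaks and O2-H1 forms. C8-N1 rises to a double bond, and C6-O2 drops to a single bond. The product is a tertiary alcohol: C6 now bears C3, the methyl group, the methylene group and the hydroxyl group of O2 and the former H1. C8 is now the carbon of a new imine group, with one hydrogen on it and one on N1.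

The two barriers told here count from the minimum at the reactant end of the path; in this class one molecule passes through the saddle point; all at B3LYP-D3(BJ)/def2-SVP in the gas phase, the geometries and harmonic frequencies too. Vibrations keep half a quantum each even at absolute zero: the zero-point energy; its change on the way to the saddle point goes into the barrier. This step's barrier is 62.0 kcal/mol in electronic energy and 59.4 kcal/mol with zero-point energy: a correction of -2.6 kcal/mol. 53 steps of the class are counted: their median correction is -3.3 kcal/mol, and four of five run from -4.6 kcal/mol to -1.9 kcal/mol; this step's correction lies inside that range. Taking 3.3 kcal/mol off the electronic barrier of each of these steps gave the one with zero-point energy to within 1.4 kcal/mol in at least four cases in five: the margin to keep. For this step the median correction gives 58.7 kcal/mol, the computed barrier 59.4 kcal/mol: a gap of 0.7 kcal/mol, inside the margin.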